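`Cc1cc(C)c(Nc2n[c:1]([I:4])cn([C@H](C)C3CC3)c2=O)c(C)n1.[Cu:3]<-1(<-[n]2ccc(cc2-c2[n]1ccc(c2)C(C)(C)C)C(C)(C)C)[N:2]1CCCC1=O`

Cu3 keeps its ligands on either side of this step, and the pyrazinone ring keeps its amine-linked trimethylpyridyl group and its cyclopropyl-bearing group: `Cc1cc(C)c(Nc2n[c:1]([I:4])cn([C@H](C)C3CC3)c2=O)c(C)n1.[Cu:3]<-1(<-[n]2ccc(cc2-c2[n]1ccc(c2)C(C)(C)C)C(C)(C)C)[N:2]1CCCC1=O>>[Cu:3]<-1(<-[n]2c(cc(C(C)(C)C)cc2)-c2cc(C(C)(C)C)cc[n]21)([N:2]1C(CCC1)=O)([c:1]1cn([C@@H](C2CC2)C)c(c(Nc2c(nc(C)cc2C)C)n1)=O)[I:4]`. As drawn, the step is an oxidative addition of an aryl halide to a neutral copper complex. In the starting complex Cu3 bears di-tert-butylbipyridine and a deprotonated pyrrolidinone. The two drawn molecules make up a single complex at the start, and at the start the aryl halide lies beside the complex and is not bound to Cu3, so the barrier holds its whole approach. On the pyrazinone ring, C1 carries I4 and stands beside a ring nitrogen. As drawn, Cu3-C1 and Cu3-I4 form while C1-I4 breaks. Behind both geometries and energies stands a neural network potential named OrbMol v2. All three points were computed as singlets.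

The forecaster was given the drawing, the kind of step, the method and a note on the starting form, but no number. The forecaster judged Cu3 electron-rich, with the bipyridine and the anionic N2 pushing charge onto it and the amidate carbonyl able to hold some of the charge that builds up, and it expected a concerted three-centre insertion into C1-I4, with the metal donating into the antibonding orbital of that bond. It reasoned that the electron-poor pyrazinone ring and the neighbouring ring nitrogen made C1-I4 a good acceptor and would strengthen the new Cu3-C1 bond, while the absence of ortho bulk at C1 left access easy. It expected the remote groups to matter little, apart from the amine hydrogen, which it judged able to settle the start through contact with the amidate oxygen or the metal and so to lift the barrier slightly. It judged the crowded metal centre of the product poorly stabilised in the gas phase and expected an uphill step, its cost limited by the activated ring and the soft iodide. It reasoned that an uphill step implied a fairly late saddle point, with Cu3-C1 nearly formed and C1-I4 well stretched.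

OrbMol v2 imitates ωB97M-V/def2-TZVPD, and a small network trained at this level on similar steps corrected the electronic energies. The electronic energies hold no zero-point energy. Barriers are counted from the first minimum, in gas-phase electronic energy, unless noted. The calculation gave a barrier that comes to 22.6 kcal/mol in electronic energy. The start is one located arrangement of the partners, in one conformer, which need not be the lowest. The forecast of 22.0 kcal/mol for the barrier in electronic energy proved 0.6 kcal/mol too low. The step ends 19.1 kcal/mol above its start in electronic energy, and the guess for end minus start in electronic energy, 8.0 kcal/mol, lay 11.1 kcal/mol too low. The end carries a return barrier of 3.5 kcal/mol in electronic energy. The same points give a barrier of 19.3 kcal/mol in free energy (298 K, one atmosphere, low modes treated after Grimme), and in free energy at 298 K, the end minus the start is 14.3 kcal/mol. The thermal terms come from the uncorrected potential. C1-I4 is 2.09 Å at the start, 2.42 Å in the transition structure and 3.05 Å at the end; for C1-I4 at the saddle the guess stood at 2.40 Å, 0.02 Å too short. At the transition state Cu3-C1 is 2.05 Å, at the end 1.89 Å; the guess for Cu3-C1 in the transition structure, 2.03 Å, was 0.02 Å too short. Cu3-I4 runs from 2.53 Å in the transition state to 2.49 Å at the end, and the angle C1-Cu3-I4 is 63° in the transition state and 87° at the end. The other steps of the cycle were not calculated. One nitrogen of the chelating ligand is held only loosely by copper once this step has ended.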